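`CC[N:7]=[N+:3]=[N-:1].C=CC(=O)[CH:8]=[CH2:5]`

The question is what exchanging the ethyl group on N7 for a 4-fluorophenyl group does to the barrier and the transition state of an azide cycloaddition. As drawn, the ethyl member is `CC[N:7]=[N+:3]=[N-:1].C=CC(=O)[CH:8]=[CH2:5]>>C=CC(=O)[C@@H:8]1[N:1]=[N:3][N:7](CC)[CH2:5]1` and the 4-fluorophenyl member is `Fc1ccc([N:7]=[N+:3]=[N-:1])cc1.C=CC(=O)[CH:8]=[CH2:5]>>C=CC(=O)[C@H:8]1[N:1]=[N:3][N:7](c2ccc(F)cc2)[CH2:5]1`. In both, N7 is the end of the azide that carries the group, N3 is the central nitrogen and N1 is the bare end. The partner is the same ketone, `C=CC(=O)[CH:8]=[CH2:5]`, where C8 stands next to the carbonyl group and C5 is the methylene end of that vinyl arm. Two bonds form, N7-C5 and N1-C8, and a ring of five atoms closes, while in the drawing N7-N3 and C5-C8 drop to a single bond. The second vinyl arm stays as drawn. The varied group sits directly on an atom that gains a bond: a saturated carbon on N7 in one member, a ring carbon in the other, with the fluorine on the ring carbon opposite.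

From the structures one would expect the ethyl group to leave the electron pair on N7 free for the bond to C5. The forecaster reasoned that the ethyl azide would also bend toward its transition-state geometry with no conjugation to give up. An aryl ring on N7 should instead conjugate with that pair and with the azide, and the para fluorine should pull density further from N7. The forecaster thought that the aryl azide would be the weaker donor toward the alkene. It argued that bending would partly lose the conjugation and add a distortion cost. The forecaster concluded that the ethyl member would have the lower barrier, and that the gap would be worth a numerical estimate.

Unless something else is named, an energy here is an electronic energy at ωB97M-V/def2-TZVP on geometries from B3LYP-D3(BJ)/def2-SVP in the gas phase and a barrier is counted from the separated molecules. The blind forecast that the ethyl member would have the lower barrier holds: the barrier in electronic energy above the separated molecules at ωB97M-V/def2-TZVP//B3LYP-D3(BJ)/def2-SVP in the gas phase for the 4-fluorophenyl member, 14.7 kcal/mol, is higher than that for the ethyl member, 11.9 kcal/mol. As one difference, the barrier in electronic energy above the separated molecules at ωB97M-V/def2-TZVP//B3LYP-D3(BJ)/def2-SVP in the gas phase of the 4-fluorophenyl member lies 2.8 kcal/mol above that of the ethyl member. Regarding the size of that difference, the blind forecast of 2.0 kcal/mol for the gap by which the ethyl member would lie below the other, both barriers taken in electronic energy above the separated molecules at ωB97M-V/def2-TZVP//B3LYP-D3(BJ)/def2-SVP in the gas phase, came out 0.8 kcal/mol too small, which counts as a hit.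

The transition states come next. The change stands on N7, and the bonds to ask about are N7-C5, then N1-C8 at the other end of the azide, then the charges on those four atoms. By bond order is meant the Wiberg bond order in the IAO basis, by charge the IAO charge, at B3LYP-D3(BJ)/def2-SVP. Set side by side, the two members are about the same in the share of its change in bond order that N7-C5 has made, the share of its change in bond order that N1-C8 has made, the charge on N7, the charge on N1, the charge on C5 and the charge on C8, all at the transition state. The transition state is early in both members.

The step ends in the rings `C=CC(=O)[C@H]1CN(CC)N=N1` and `C=CC(=O)[C@@H]1CN(c2ccc(F)cc2)N=N1`. Across that end of the path, the reaction energy in electronic energy between the separate, relaxed molecules of the two sides at ωB97M-V/def2-TZVP//B3LYP-D3(BJ)/def2-SVP in the gas phase for the ethyl member, -30.7 kcal/mol, and that for the 4-fluorophenyl member, -30.5 kcal/mol, are about the same. Finally, the barrier in electronic energy above the separated molecules at B3LYP-D3(BJ)/def2-SVP in the gas phase for the 4-fluorophenyl member, 9.2 kcal/mol, is higher than that for the ethyl member, 6.0 kcal/mol.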